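`[N-:2]=[N+:7]=[O:5].COC(=O)[C:6]1=[CH:8]C(=O)C=CC1=O`

The bonds of this step change in a ring of five atoms at the saddle point, N2, N7, O5, C6 and C8, in the reaction `[N-:2]=[N+:7]=[O:5].COC(=O)[C:6]1=[CH:8]C(=O)C=CC1=O>>COC(=O)[C@:6]12C(=O)C=CC(=O)[C@H:8]1[N:2]=[N:7][O:5]2`. Three of these atoms belong to nitrous oxide, `[N-:2]=[N+:7]=[O:5]`, an open chain with N2 at one end, N7 in the middle and O5 at the other end. As drawn, N2 carries a formal negative charge, N7 a formal positive charge, and O5 none. The other two atoms, C6 and C8, belong to the alkene `COC(=O)[C:6]1=[CH:8]C(=O)C=CC1=O`, where a double bond joins them inside a six-membered ring. That ring also holds another carbon-carbon double bond and two ketone carbonyl groups, which stand opposite each other: one carbonyl carbon is bonded to C6, the other to C8. C6 also bears the methyl ester group, through the ester's carbonyl carbon, and has no hydrogen. C8 bears one hydrogen.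

As drawn, from left to right, this step is a 1,3-dipolar cycloaddition of nitrous oxide to an alkene.

Two bonds form, O5-C6 and N2-C8. The oxygen end of the chain thus goes to the ring carbon that bears the ester group, and the nitrogen end goes to the ring carbon that bears the hydrogen. C6-C8 drops to a single bond, and O5-N7 drops to a single bond. N2-N7 is drawn as a double bond on both sides of the reaction. The product `COC(=O)[C@@:6]12[O:5][N:7]=[N:2][C@@H:8]1C(=O)C=CC2=O` carries no formal charges as drawn. Its new ring runs from O5 through C6, C8, N2 and N7 back to O5, and it shares C6-C8 with the carbocyclic ring. In the product, C6 is bonded to O5, C8, the ester's carbonyl carbon and a ring carbonyl carbon. C8 is bonded to N2, C6, the other ring carbonyl carbon and its hydrogen. The ester group, both ring carbonyl groups and the remaining ring double bond are drawn unchanged.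

A bond's progress is the share made of its change in Wiberg bond order from end to end of the path; the energies, electronic, in the gas phase, at B3LYP-D3(BJ)/def2-SVP, count from the complex of the two partners. This step's barrier is 31.3 kcal/mol and its reaction energy +11.1 kcal/mol. The saddle point in numbers: O5-C6 2.07 Å (bond order 0.34) and N2-C8 1.85 Å (bond order 0.53). On the mean the two forming bonds have come 46% of their way at the saddle point; the 71 steps of its class computed alike show a median of 42%, eight of ten between 39% and 46%: this step lies at the upper edge of that span, within a point of its end. These steps split at their median reaction energy, +0.9 kcal/mol: the half with the lower reaction energies has its saddle points at a median of 40%, the other half at 44%: in this class the bonds have come less far at the saddle points of the steps with the lower reaction energies; this step is of the half with the higher reaction energies. Beside two other classes computed alike, from the most downhill on, each with its median reaction energy and the median of how far the bonds have come at its saddle points: 222 steps of the kind a diimide reduction of an alkene: -71.4 kcal/mol, 21%; 43 steps of the kind a 4 pi electrocyclic ring closure of a pentadienyl cation: -19.5 kcal/mol, 29%; this step's own class, 71 steps: +0.9 kcal/mol, 42%. In this step's class the bonds have come within 4 points of the class's median in eight of ten or more of the steps: so much to allow for on a next step of the class; less far the lower that next step's reaction energy. For steps of this kind the more reliable ωB97M-V/def2-TZVP puts the reaction energy about 6 kcal/mol lower than B3LYP-D3(BJ)/def2-SVP does, which would make it about +5 kcal/mol for this step. At ωB97M-V/def2-TZVP the median reaction energy for this step's class would be about -5 kcal/mol in place of +0.9 kcal/mol, so over half of the steps counted for it are downhill, not uphill.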